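Question: reading this step from its left side to its right, which bonds are new, which are gone, and between which labelled atoms? The groups at the reacting atoms can be read from the drawing: `O=[C:1]([N:7]=[N+:3]=[N-:4])[c:6]1ccncc1>>[N:4]#[N:3].O=[C:1]=[N:7][c:6]1ccncc1`. The step drawn here, read from left to right, is a Curtius rearrangement.

The left side is one molecule, a carbonyl azide. Its ring is a pyridine, six atoms with one nitrogen among them. C6 is the ring carbon opposite that nitrogen, and it carries the carbonyl carbon C1. C1 bears a doubly bonded oxygen and the azide chain, which is attached through N7 and runs on to N3 and N4. N7 has one bond to C1, one to N3, and no bond to the ring. N3 carries a formal positive charge and N4 a formal negative one. The right side holds two molecules. One is dinitrogen, made of N3 and N4, with no formal charge. The other is an isocyanate: its chain runs from the oxygen through C1 to N7, and it stands on the pyridine ring at C6. C6-N7 is the new bond. C6-C1 is gone, and N7-N3 is gone. C1-N7 rises to a double bond, and N3-N4 rises to a triple bond.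

By reaction energy is meant the difference between the separate, relaxed molecules of the two sides; both levels are run on one set of geometries, from B3LYP-D3(BJ)/def2-SVP; the comparison is of electronic energies in the gas phase. From B3LYP/def2-SVP to B3LYP-D3(BJ)/def2-SVP this step's reaction energy goes from -49.0 kcal/mol to -46.0 kcal/mol: the reaction energy shifts by +3.0 kcal/mol. Within the class, over 224 counted steps, the median shift is +3.2 kcal/mol and eight of ten fall between +2.4 kcal/mol and +3.8 kcal/mol; this step is among those counted and lies inside that span. With a further step of this class in hand, the reaction energy at B3LYP-D3(BJ)/def2-SVP is estimated as the one at B3LYP/def2-SVP plus 3.2 kcal/mol, allowing 0.8 kcal/mol (how far that span reaches from its median); the margin tells how well the one level can stand in for the other in this class, not how accurate either is. Applied to this step, the rule turns -49.0 kcal/mol into -45.8 kcal/mol (plus 3.2 kcal/mol), against -46.0 kcal/mol at B3LYP-D3(BJ)/def2-SVP; the difference, 0.2 kcal/mol, is inside the margin. B3LYP-D3(BJ)/def2-SVP puts this step's reaction energy too high: on the same geometries ωB97M-V/def2-TZVP gives -54.9 kcal/mol.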